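`O[O:3][CH:8](O)[CH2:2][OH:4]`

Two neighbouring carbons carry all the oxygen in this small molecule. C8 bears a hydroperoxy group, attached through O3, together with a hydroxyl group and one hydrogen. C2 is a methylene carbon with a single hydroxyl group, whose oxygen is O4. The reaction as drawn is `O[O:3][CH:8](O)[CH2:2][OH:4]>>O[O:3][CH2:2][CH:8](O)[OH:4]`. Reading the two sides against each other, C8-O3 and C2-O4 break, while C8-O4 and C2-O3 form. In the drawn product, C2 carries the hydroperoxy group and C8 carries two hydroxyl groups. The outer oxygen of the peroxide link stays on O3, the second hydroxyl group stays on C8, and no bond to hydrogen appears among the bonds that change. The two oxygens simply trade places across the carbon-carbon bond, and the reacting atoms make a ring of four atoms at the transition state.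

From these structures one would expect a tight arrangement in which both oxygens bridge the same carbon-carbon bond at once. The forecaster reasoned that the migrating oxygens would have to pass through badly bent bonds. It thought that nothing in the molecule would offer orbital relief for that. The forecaster concluded that the step should rank among the most costly rearrangements of a saturated chain.

The two ends of the molecule were expected to behave differently. The forecaster reasoned that a lone pair on the second hydroxyl oxygen would ease the loosening of C8-O3. It argued that the oxygen-oxygen bond should weaken the link of O3 to carbon. O4 should then swing toward C8, and C2-O4 would lengthen while C2-O3 would still be far from forming. Only then would O3 come around to close onto C2. The forecaster concluded that C2-O4 should change earlier than C2-O3 and that the path should run in two stages. The forecaster judged reactant and product similar in stability, so the transition state should be central.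

For the path that follows, energies are given in electronic energy at B3LYP-D3(BJ)/def2-SVP in the gas phase, unless something else is named, and a barrier is counted from the minimum at the reactant end of the path. Throughout, bond orders are Wiberg bond orders in the IAO basis. The place to begin is the set of four reacting atoms, with the two old bonds and the two new contacts read side by side. 2% into the stretch of the path in which the bonds change, the electronic energy at B3LYP-D3(BJ)/def2-SVP in the gas phase stands at 16.4 kcal/mol above the minimum at the reactant end of the path; C8-O4 is 2.43 Å long (bond order 0.04), C2-O3 is 2.37 Å long (0.02), C8-O3 is 1.70 Å long (0.75), C2-O4 is 1.40 Å long (0.98).

How high is the pass between the two ends? The calculation gives a barrier of 72.0 kcal/mol in electronic energy above the minimum at the reactant end of the path at B3LYP-D3(BJ)/def2-SVP in the gas phase. Next to it stands a barrier of 75.3 kcal/mol in electronic energy above the minimum at the reactant end of the path at ωB97M-V/def2-TZVP//B3LYP-D3(BJ)/def2-SVP in the gas phase. Concerning the height of the step, the blind forecast of 50.0 kcal/mol for the barrier in electronic energy above the minimum at the reactant end of the path at B3LYP-D3(BJ)/def2-SVP in the gas phase lies 22.0 kcal/mol under the calculated value.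

Where on the path does the pass lie? The transition state lies at 61% of the stretch of the path in which the bonds change. The blind forecast that the transition state would be central holds: judged by how far the bond changes have come, the transition state is central.

Do the four bonds change together or one after the other? The two bonds that break are the natural pair to begin with. Along the path C8-O3 changes before C2-O4, and C8-O3 reaches half of its change at 27% of the stretch of the path in which the bonds change. At the saddle point itself, at the transition state, C8-O3 is further along than C2-O4. The bonds that form are the other pair to inspect. For these two, along the path C8-O4 and C2-O3 change together. C8-O4 reaches half of its change at 68% of the stretch of the path in which the bonds change, and C2-O3 reaches half of its change at 70% of that stretch. Regarding the timing at C2, the blind forecast that C2-O4 would change before C2-O3 along the path stays open: the calculation does not settle it. The forecast that the path would run in two stages does not hold: the path runs in one stage.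

The same four atoms deserve a second look beyond the pass, where the old pair of bonds and the new pair can again be read side by side. 98% into the stretch of the path in which the bonds change, the electronic energy at B3LYP-D3(BJ)/def2-SVP in the gas phase stands at 19.0 kcal/mol above the minimum at the reactant end of the path; C8-O4 is 1.57 Å long (bond order 0.84), C2-O3 is 1.51 Å long (0.88), C8-O3 is 2.46 Å long (0.02), C2-O4 is 2.18 Å long (0.05). The point at 98% of that stretch is not the path's end: its energy stands 19.7 kcal/mol above the minimum at the product end of the path. For the whole step, the calculation finds a reaction energy of -0.7 kcal/mol in electronic energy between the minima at the two ends of the path at B3LYP-D3(BJ)/def2-SVP in the gas phase.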